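The groups on and next to the reacting atoms can be read from the drawing of the step: `[H]/N=[CH:3]/[O:4]/[C:8](O)=[CH:5]\C>>[H]/N=[CH:3]/[CH:5](C)[C:8](O)=[O:4]`. Sorted by what happens to the bonds, this step stands with steps that start from one molecule, from a public data set, recomputed alike, in which likewise a carbon-carbon bond forms, a carbon-oxygen bond breaks, a carbon-oxygen single bond becomes a double bond and a carbon-carbon double bond becomes a single bond. The class takes in which changing bonds share an atom and leaves out all else in a structure; in size the members go up to 10 non-hydrogen atoms. In the reactant, O4 links two carbons. On one side stands C3, which carries one hydrogen and a double bond to a nitrogen that bears a hydrogen of its own. On the other side stands C8, which carries a hydroxyl group and a double bond to C5. C5 carries one hydrogen and a methyl group. The molecule is an open chain, and the drawing shows no ring. C5-C3 forms and C3-O4 breaks, which takes C3 from oxygen to carbon. In the same step, C8-O4 rises to a double bond and C5-C8 drops to a single bond. At the saddle point, C3, O4, C8 and C5 form a ring of four atoms. New in the product are a carboxylic acid group at C8, with O4 as its doubly bonded oxygen, and a carbon C5 that bears C3, C8, the methyl group and one hydrogen. On geometries from B3LYP-D3(BJ)/def2-SVP throughout: electronic energies in the gas phase, with barriers from the minimum at the reactant end of the path. The barrier of this step: 59.7 kcal/mol at B3LYP-D3(BJ)/def2-SVP; 57.3 kcal/mol at ωB97M-V/def2-TZVP; the move, -2.4 kcal/mol. For that change the class's median is +1.4 kcal/mol over 82 steps computed alike; eight of ten lie between -0.2 kcal/mol and +2.8 kcal/mol; this step lies under the lower end of that span. A median move of +1.4 kcal/mol is less than the scatter around it: the allowance counts for more than the median; for a next step computed alike expect the barrier at ωB97M-V/def2-TZVP within 1.6 kcal/mol of its barrier at B3LYP-D3(BJ)/def2-SVP plus the class's median: the sum lay that near in eight of ten or more of the steps counted. Taken as it is, this step's barrier at B3LYP-D3(BJ)/def2-SVP misses the one at ωB97M-V/def2-TZVP by 2.4 kcal/mol; with the median added the sum reads 61.1 kcal/mol and misses by 3.8 kcal/mol: outside the allowance; for this one step adding the median widens the miss. This step belongs to the 82 steps counted.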